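`O=[C:2]1[CH2:4][C@:7](c2ccccc2)(c2ccccc2F)[O:9]1>>O=[C:2]=[O:9].Fc1ccccc1[C:7](c1ccccc1)=[CH2:4]`

`O=[C:2]1[CH2:4][C@:7](c2ccccc2)(c2ccccc2Cl)[O:9]1>>O=[C:2]=[O:9].Clc1ccccc1[C:7](c1ccccc1)=[CH2:4]`

The two reactions drawn here belong to one class: read from left to right, each is a loss of carbon dioxide from a beta-lactone ([2+2] cycloreversion to an alkene).

The 2-fluorophenyl member and the 2-chlorophenyl member start from the same core, a four-membered ring made of C2, C4, C7 and O9. C2 is the carbonyl carbon of the lactone and carries a further oxygen outside the ring. C4 is a plain methylene. O9 is the ring oxygen, joined to C2 and to C7. C7 is a stereocentre: besides C4 and O9 it carries two aryl rings, one of them an unsubstituted phenyl in both members.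

In both members the drawing shows two ring bonds breaking, C4-C2 and C7-O9, and no bond forms between atoms that were apart. The other two ring bonds remain: C4-C7 rises to a double bond, and O9-C2 rises to a double bond.

The one change lies in the second aryl ring on C7, an atom that loses a bond. In the 2-fluorophenyl member this ring carries fluorine, and in the 2-chlorophenyl member it carries chlorine. The halogen stands on the ring carbon next to the one attached to C7, three bonds from C7 itself.

C2 and O9 leave with the carbonyl oxygen as carbon dioxide, the same product from both members. The other product is an alkene with a methylene end at C4, and C7 keeps its two aryl rings.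

No lower barrier is named where the two lie within 1.0 kcal/mol; the geometries come from B3LYP-D3(BJ)/def2-SVP for both levels; electronic energy and the gas phase apply to every barrier here; both members' barriers are counted from the reactant at its lowest located minimum.

At B3LYP-D3(BJ)/def2-SVP the barrier is 29.7 kcal/mol for the 2-fluorophenyl member and 30.9 kcal/mol for the 2-chlorophenyl member; the gap is 1.2 kcal/mol, and the lower barrier is the 2-fluorophenyl member's.

At B3LYP-D3(BJ)/def2-TZVP, the 2-fluorophenyl member has a barrier of 25.3 kcal/mol and the 2-chlorophenyl member one of 26.7 kcal/mol; between the two lies a gap of 1.4 kcal/mol, the 2-fluorophenyl member being the lower.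

With the change of level the 2-fluorophenyl member's barrier moves by -4.4 kcal/mol and the 2-chlorophenyl member's by -4.2 kcal/mol; taken as the 2-chlorophenyl member's barrier less the 2-fluorophenyl member's, the gap is +1.2 kcal/mol at B3LYP-D3(BJ)/def2-SVP and +1.4 kcal/mol at B3LYP-D3(BJ)/def2-TZVP, a move of 0.2 kcal/mol.

Among 196 counted pairs that 106 reactions of the class form, by size, the median move is 3.4 kcal/mol for a barrier and 0.5 kcal/mol for a gap, and eight gaps of ten move by 1.0 kcal/mol or less; counted over the 151 pairs whose gap is called at B3LYP-D3(BJ)/def2-SVP: the same order at B3LYP-D3(BJ)/def2-TZVP in 140, the other order in none, too close to call in 11; this pair is one of those counted.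

When a further pair of the class is taken up, the estimate of the gap at B3LYP-D3(BJ)/def2-TZVP is the gap at B3LYP-D3(BJ)/def2-SVP, to within 1.0 kcal/mol in eight cases of ten; the barriers themselves move at least twice as far: 3.4 kcal/mol in the median against 0.5 kcal/mol; the 1.0 kcal/mol comes from the spread of the gaps' moves and says nothing of the error of either level.

This pair's own move of the gap, 0.2 kcal/mol, lies within the 1.0 kcal/mol that covers eight cases of ten; and the order stands: the lower barrier is the 2-fluorophenyl member's at B3LYP-D3(BJ)/def2-SVP and at B3LYP-D3(BJ)/def2-TZVP.

How often such an estimate holds was counted on some computed cases of the class; for further cases it may hold less often.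

With the geometries unchanged, a better level, ωB97M-V/def2-TZVP, gives barriers of 36.8 kcal/mol for the 2-fluorophenyl member and 38.3 kcal/mol for the 2-chlorophenyl member.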